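`[CH:7]#[N+:2][NH-:9].Fc1c(F)c(F)c([C:1]#[CH:6])c(F)c1F>>Fc1c(F)c(F)c(-[c:1]2[nH:9][n:2][cH:7][cH:6]2)c(F)c1F`

`[CH:7]#[N+:2][NH-:9].c1cc([C:1]#[CH:6])ccn1>>c1cc(-[c:1]2[nH:9][n:2][cH:7][cH:6]2)ccn1`

Taken from left to right as drawn, each of the two reactions is a 1,3-dipolar cycloaddition of a nitrile imine to an alkyne.

One group separates the two: the pentafluorophenyl member carries a pentafluorophenyl ring on C1, and the 4-pyridyl member carries a 4-pyridyl ring there. Left-hand side of each: two molecules. One is the same nitrile imine in both members, a chain C7, N2, N9. C7 has one hydrogen and a triple bond to N2, N2 bears the formal plus charge, and N9 has one hydrogen and the formal minus charge. The other is the terminal alkyne, with the triple bond C6-C1, a hydrogen on C6 and the ring group on C1. Right-hand side of each: one neutral molecule, built around a five-membered ring of C1, N9, N2, C7 and C6.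

Two bonds form in both members: C7-C6 and N9-C1. Nothing is drawn as breaking outright. Gone are the triple bonds C7-N2 and C6-C1, which appear as ring bonds on the right, and the two formal charges.

The changed group sits directly on C1, an atom whose bonds change, on both sides: at the alkyne end on the left, on the ring carbon between N9 and C6 on the right. Further off, the five fluorines occupy the five ring carbons beyond the one bonded to C1. In the 4-pyridyl group, the ring nitrogen stands opposite that carbon.

A reaction energy is, for both members, the difference between the separate, relaxed molecules of the two sides, left-hand side subtracted from right-hand side; only the level changes; the reaction energies stay electronic and in the gas phase; at neither level is a structure relaxed again: reactants and products stand as optimised at B3LYP-D3(BJ)/def2-SVP; lower means further towards the negative; at 1.0 kcal/mol or less apart, two reaction energies are too close to call.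

At B3LYP-D3(BJ)/def2-SVP the pentafluorophenyl member shows a reaction energy of -112.6 kcal/mol, the 4-pyridyl member one of -111.0 kcal/mol; the pentafluorophenyl member's reaction energy is the lower of the two, by 1.6 kcal/mol.

At ωB97M-V/def2-TZVP the reaction energy of the pentafluorophenyl member is -112.6 kcal/mol and that of the 4-pyridyl member -111.8 kcal/mol; with a difference of 0.8 kcal/mol no lower member is named.

Run the 4-pyridyl member's reaction forwards and the pentafluorophenyl member's backwards, on paper: the energy of that exchange is the 4-pyridyl member's reaction energy less the pentafluorophenyl member's.

As the level changes, the pentafluorophenyl member's reaction energy shifts by 0.0 kcal/mol, the 4-pyridyl member's by -0.8 kcal/mol: the difference goes from +1.6 kcal/mol to +0.8 kcal/mol, a change of 0.8 kcal/mol.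

For this class the count runs over 190 pairs, which draw on 199 reactions: the median sizes are 2.0 kcal/mol for the shift of a reaction energy and 0.4 kcal/mol for the change of a difference; in eight pairs out of ten the change stays at 1.1 kcal/mol or less; 136 pairs can be ranked at B3LYP-D3(BJ)/def2-SVP, and at ωB97M-V/def2-TZVP the ranking is unchanged in 126, reversed in none and lost, as too close, in 10; this pair was itself counted for the class.

In the case of one more pair from this class, estimate the difference at ωB97M-V/def2-TZVP by the one at B3LYP-D3(BJ)/def2-SVP; eight times out of ten the two lie within 1.1 kcal/mol; of the 136 ranked pairs the ranking survives in 126; for a single reaction energy the median shift is 2.0 kcal/mol: at least twice a difference's 0.4 kcal/mol; whether either level is right in itself, these counts do not say.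

In this pair the difference changes by 0.8 kcal/mol, within the rule's 1.1 kcal/mol; at B3LYP-D3(BJ)/def2-SVP the lower reaction energy belongs to the pentafluorophenyl member; at ωB97M-V/def2-TZVP the call is too close.

How often such an estimate holds was counted on some computed cases of the class; for further cases it may hold less often.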